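`Cc1ccccc1[C:4]1=[CH:5][C:2](=[O:1])[C:8](=[O:10])[O:9]1`

The bonds that have to break are O9-C8 and C8-C2, and the drawing shows none that forms: `Cc1ccccc1[C:4]1=[CH:5][C:2](=[O:1])[C:8](=[O:10])[O:9]1>>Cc1ccccc1[C:4]([CH:5]=[C:2]=[O:1])=[O:9].[C-:8]#[O+:10]`. Both bonds belong to C8, one of the five atoms of the ring, which also holds C4, C5, C2 and O9. C8 carries O10 and departs with it as carbon monoxide. The drawing also shows that O9-C4 rises to a double bond, C2-C5 rises to a double bond, C8-O10 rises to a triple bond, and C5-C4 drops to a single bond. C4 keeps the methyl-bearing benzene ring, and O1 stays on C2. As drawn, from left to right, this step is a loss of carbon monoxide from a furan-2,3-dione to an alpha-oxoketene.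

How high is the barrier of this step? Which number is meant when the kind of energy changes, and from which point does the count begin? A convention comes in here: the level is ωB97M-V/def2-TZVP//B3LYP-D3(BJ)/def2-SVP in the gas phase, the energies are given in electronic energy and a barrier is counted from the reactant at its lowest located minimum, unless something else is named. Under it, the calculation finds a barrier that comes to 27.8 kcal/mol in electronic energy above the reactant at its lowest located minimum at ωB97M-V/def2-TZVP//B3LYP-D3(BJ)/def2-SVP in the gas phase. Zero-point energy is the next term, and with it the step has a barrier that comes to 24.8 kcal/mol in electronic energy with zero-point energy above the reactant at its lowest located minimum at ωB97M-V/def2-TZVP//B3LYP-D3(BJ)/def2-SVP in the gas phase. The barrier, counted from the reactant at its lowest located minimum, falls by 3.0 kcal/mol when electronic energy with zero-point energy takes the place of electronic energy at B3LYP-D3(BJ)/def2-SVP in the gas phase. The enthalpy of activation is the enthalpy of the saddle point minus that of the reactant. For this kind of energy the step shows a barrier that comes to 25.5 kcal/mol in enthalpy above the reactant at its lowest located minimum at ωB97M-V/def2-TZVP//B3LYP-D3(BJ)/def2-SVP in the gas phase. The barrier, counted from the reactant at its lowest located minimum, falls by 2.3 kcal/mol when enthalpy takes the place of electronic energy at B3LYP-D3(BJ)/def2-SVP in the gas phase. Free energy is the next kind, and here the calculation arrives at a barrier that comes to 24.0 kcal/mol in free energy (harmonic, 1 atm) above the reactant at its lowest located minimum at ωB97M-V/def2-TZVP//B3LYP-D3(BJ)/def2-SVP in the gas phase. The barrier, counted from the reactant at its lowest located minimum, falls by 3.8 kcal/mol when free energy (harmonic, 1 atm) takes the place of electronic energy at B3LYP-D3(BJ)/def2-SVP in the gas phase. With the treatment of low modes changed, the step carries a barrier that comes to 24.0 kcal/mol in free energy (low modes after Grimme, 1 atm) above the reactant at its lowest located minimum at ωB97M-V/def2-TZVP//B3LYP-D3(BJ)/def2-SVP in the gas phase. The standard state is the last choice on this ladder. Passing to the other standard state, the harmonic treatment yields a barrier that comes to 24.0 kcal/mol in free energy (harmonic, 1 M) above the reactant at its lowest located minimum at ωB97M-V/def2-TZVP//B3LYP-D3(BJ)/def2-SVP in the gas phase, and the treatment of low modes yields a barrier that comes to 24.0 kcal/mol in free energy (low modes after Grimme, 1 M) above the reactant at its lowest located minimum at ωB97M-V/def2-TZVP//B3LYP-D3(BJ)/def2-SVP in the gas phase.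

There remains the starting point of the count. This step has one reactant molecule, so no complex of two partners enters. The minimum at the reactant end of the path is a starting point of its own, and counted from it the step has a barrier that comes to 27.3 kcal/mol in electronic energy above the minimum at the reactant end of the path at ωB97M-V/def2-TZVP//B3LYP-D3(BJ)/def2-SVP in the gas phase.

Where does the step lead? The products are `Cc1ccccc1C(=O)C=C=O` and `[C-]#[O+]`. The path has a reaction energy that comes to 18.6 kcal/mol in electronic energy between the minima at the two ends of the path at B3LYP-D3(BJ)/def2-SVP in the gas phase. The same path has a reaction energy that comes to 11.6 kcal/mol in electronic energy between the minima at the two ends of the path at ωB97M-V/def2-TZVP//B3LYP-D3(BJ)/def2-SVP in the gas phase.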